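The acetyl member: `C/[N+:5]([CH2-:7])=[CH:9]/[C:2](C)=O.CC(=O)O[CH:6]=[CH2:4]>>CC(=O)O[C@H:6]1[CH2:7][N:5](C)[C@H:9]([C:2](C)=O)[CH2:4]1`

The methyl member: `C/[N+:5]([CH2-:7])=[CH:9]/C.CC(=O)O[CH:6]=[CH2:4]>>CC(=O)O[C@H:6]1[CH2:7][N:5](C)[C@H:9](C)[CH2:4]1`

The two reactions shown share their class: either one, taken from left to right as drawn, is a 1,3-dipolar cycloaddition of an azomethine ylide to an alkene.

Same in both: the alkene partner, with the acetoxy group on C6 and C4 as its bare methylene end, and an azomethine ylide built on the chain of C7, N5 and C9, with a methyl group on N5. The left-hand side of each member is those two separate molecules. N5 carries the positive formal charge, C7 the negative one, and N5 is double-bonded to C9. The right-hand side of each member is one molecule, a saturated five-membered ring of N5, C7, C6, C4 and C9, with no formal charges.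

The right-hand side has two bonds that the left-hand side lacks: the new bonds C9-C4 and C7-C6. No connection between atoms is gone outright: C4-C6 drops to a single bond, and C9-N5 drops to a single bond.

The one changed group sits on C9. In the acetyl member it is an acetyl group, attached through its carbonyl carbon C2; in the methyl member it is a methyl group. C9 is an atom whose bonds change, so the group stands right on such an atom: on the left-hand side on the carbon double-bonded to N5, on the right-hand side on the ring carbon bonded to N5 and C4.

The same structures, those optimised at B3LYP-D3(BJ)/def2-SVP, are used at both levels; only the level changes; the reaction energies stay electronic and in the gas phase; reaction energies are ranked with their signs, the more negative being the lower, and not ranked at 1.0 kcal/mol or less apart; either member's reaction energy is a difference between the separate, relaxed molecules of the two sides: right-hand side less left-hand side.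

The reaction energies at B3LYP/def2-SVP are -43.4 kcal/mol (the acetyl member) and -61.2 kcal/mol (the methyl member): a difference of 17.8 kcal/mol, and the methyl member lies lower.

For the reaction energy at B3LYP-D3(BJ)/def2-SVP the calculation returns -51.1 kcal/mol for the acetyl member and -68.0 kcal/mol for the methyl member; the two differ by 16.9 kcal/mol, with the methyl member the lower.

Subtracting the acetyl member's reaction energy from the methyl member's gives the energy of a formal exchange: the methyl member's reaction forwards, the acetyl member's backwards.

As the level changes, the acetyl member's reaction energy shifts by -7.7 kcal/mol, the methyl member's by -6.8 kcal/mol; the difference was -17.8 kcal/mol and becomes -16.9 kcal/mol: a change of 0.9 kcal/mol.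

For 603 counted pairs from 487 reactions of the class, a reaction energy shifts by 7.7 kcal/mol in the median, a difference by 0.8 kcal/mol (sizes only); eight in ten differences change by 1.4 kcal/mol at most; for the 487 pairs that can be ranked at B3LYP/def2-SVP, the ranking at B3LYP-D3(BJ)/def2-SVP is the same in 442, reversed in 2 and too close to call in 43; the pairs counted for the class include this pair.

If a further pair from the class is to be judged, estimate the difference at B3LYP-D3(BJ)/def2-SVP by the one at B3LYP/def2-SVP; eight times out of ten the two lie within 1.4 kcal/mol; of the 487 ranked pairs the ranking survives in 442; single reaction energies are shifted at least twice as much, 7.7 kcal/mol against 0.8 kcal/mol in the median; agreement between the two settings is counted; the accuracy of either level is a separate matter.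

Carried over unchanged, this pair's difference would be off by 0.9 kcal/mol, within the 1.4 kcal/mol allowed; the methyl member stays the lower member, at B3LYP/def2-SVP and at B3LYP-D3(BJ)/def2-SVP.

How often such an estimate holds was counted on some computed cases of the class; for further cases it may hold less often.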